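`C[N:9]([N:3]=O)[CH2:4][CH3:1]`

The ring to keep in mind is the one of four reacting atoms at the saddle point, C1, N3, N9 and C4, in the step `C[N:9]([N:3]=O)[CH2:4][CH3:1]>>C[N:9]=[CH2:4].O=[N:3][CH3:1]`. This step is classed by the bonds that change in it: a carbon-nitrogen bond forms, a carbon-carbon bond breaks, a nitrogen-nitrogen bond breaks and a carbon-nitrogen single bond becomes a double bond; the other members are steps that start from one molecule, taken from a public data set and computed anew, that share this pattern. For the class it counts which bonds change and which of them share an atom, nothing else in the molecule; no member has more than 9 non-hydrogen atoms.

The reactant, `[CH3:1][CH2:4][N:9](C)[N:3]=O`, is a single molecule built around the amine nitrogen N9. N9 bears three groups: a methyl group, the nitroso group through N3, and the ethyl group through its methylene carbon C4. C4 carries two hydrogens and is bonded to C1, the terminal methyl carbon of the ethyl group, which carries three hydrogens. N3 is bonded to N9 and doubly bonded to its oxygen. No atom carries a formal charge as drawn. C1 and N3 share no bond in the reactant, and C4 and N9 lie between them along the chain. In this step the C4-C1 bond breaks, the N9-N3 bond breaks, the new C1-N3 bond forms, and C4-N9 rises to a double bond. One molecule gives two. In `[CH2:4]=[N:9]C`, an imine, C4 is now a methylene end and N9 bears only its methyl group beside the double bond. In `[CH3:1][N:3]=O`, N3 now bears the methyl group of C1 as well as its oxygen.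

One level throughout, B3LYP-D3(BJ)/def2-SVP, gas phase, geometries and harmonic frequencies included; in this class one molecule passes through the saddle point; each barrier is taken from the minimum at the reactant end of the path. Zero-point energy is what a molecule's vibrations keep at absolute zero; a barrier takes in its change from starting point to saddle point. For this step the calculation gives 83.3 kcal/mol in electronic energy and 79.2 kcal/mol with zero-point energy: its correction is -4.1 kcal/mol. Among 55 steps of this class the correction runs from -3.9 kcal/mol to -1.9 kcal/mol in four cases of five, with -3.0 kcal/mol as its median; the step told here lies under that range. With 3.0 kcal/mol taken off, the electronic barrier met the barrier with zero-point energy within 1.1 kcal/mol in at least four of five counted steps; the same serves for a further step of the class. Here: 83.3 kcal/mol less 3.0 kcal/mol leaves 80.3 kcal/mol, against 79.2 kcal/mol computed: 1.1 kcal/mol apart, inside the margin; the margin is the longer of that range's two sides from the median, so a step beyond the end nearer the median can still lie inside it.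

How often such an estimate holds was counted on some computed cases of the class; for further cases it may hold less often.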